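Which groups sit on the reacting atoms? In `C[C:6](=[C:1]=O)/[CH:8]=[CH:5]\N>>C[C:6]1=[CH:8][C@@H:5](N)[C:1]1=O`, C6 bears a methyl group, C5 bears an amino group and a hydrogen, C8 bears a hydrogen, and C1 bears a doubly bonded oxygen.

This step is classed by the bonds that change in it: a carbon-carbon bond forms, a carbon-carbon single bond becomes a double bond and two carbon-carbon double bonds become single bonds; the other members are steps that start from one molecule, taken from a public data set and computed anew, that share this pattern. The sorting looks at the changing bonds and at which of them share an atom, at nothing beyond in the molecule; the members hold up to 10 non-hydrogen atoms.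

What kind of molecule is the reactant? It is a single open-chain molecule, a ketene: C1 is double-bonded to the oxygen on one side and to C6 on the other. C6 is single-bonded to C8, and C8 is double-bonded to C5. Across that double bond, C6 and the amino group are drawn on the same side. The four reacting carbons thus make a chain with C1 and C5 as its ends.

Which bonds change along that chain? The two ends join: C5-C1 forms. C6-C1 drops to a single bond, C6-C8 rises to a double bond, and C8-C5 drops to a single bond.

What is new in the product? It is a cyclobutenone, a ring of four carbon atoms. C1 is now a ketone carbon, and C5 is a saturated stereocentre that bears the amino group and its hydrogen.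

Barriers from the minimum at the reactant end of the path, in electronic energy, in the gas phase, on geometries optimised at B3LYP-D3(BJ)/def2-SVP. From M06-2X/def2-TZVP to ωB97M-V/def2-TZVP this step's barrier goes from 39.5 kcal/mol to 37.3 kcal/mol: by -2.2 kcal/mol. That move has a median of -1.5 kcal/mol in its class (388 steps computed alike) and runs from -1.9 kcal/mol to -1.1 kcal/mol in eight of ten: this step lies under the lower end of that span. To estimate the barrier at ωB97M-V/def2-TZVP of a next step computed alike, take its barrier at M06-2X/def2-TZVP, add the median of the class and keep 0.4 kcal/mol as allowance; eight of ten or more of the counted steps lay inside. If nothing is added, this step's barrier at M06-2X/def2-TZVP is 2.2 kcal/mol off the one at ωB97M-V/def2-TZVP; with the median added the sum reads 38.0 kcal/mol and misses by 0.7 kcal/mol: outside the allowance. The 388 steps counted include this step.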